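What can be read off the drawings before any energy is known? The dipole `[CH2:1]=[O+:3][O-:4]` has a methylene end, C1, and a terminal oxygen, O4, that carries the formal negative charge; O3 between them carries the positive one. The partner `O=C1CCC[CH:8]=[C:7]1Cl` is a six-membered ring with a ketone. C7 bears chlorine and sits next to the carbonyl carbon. C8 bears one hydrogen. C1-C7 forms and O4-C8 forms, while C7-C8 drops to a single bond and C1-O3 drops to a single bond. The product `O=C1CCC[C@H]2OOC[C@@]12Cl` has a five-membered peroxide ring fused to the cyclohexanone.

How high should the climb be? The forecaster reasoned that the terminal oxygen would act as a nucleophile toward the carbon made electrophilic by the conjugated ketone. It reasoned that this pairing and a small orbital gap of the dipole would keep the climb small. The forecaster thought that the approach to the chlorine-bearing carbon would be hampered by its substituents, and that the lost conjugation of alkene and ketone would add a cost. For the reaction energy the forecaster argued that trading two weak pi bonds for two sigma bonds would release much energy, and that the lost conjugation and the new fused ring would take some of it back.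

A number needs its convention stated beforehand: unless something else is named, an energy here is an electronic energy at ωB97M-V/def2-TZVP on geometries from B3LYP-D3(BJ)/def2-SVP in the gas phase, and a barrier is counted from the separated molecules. For the endo saddle point the calculation finds a -5.5 kcal/mol barrier in electronic energy above the separated molecules at ωB97M-V/def2-TZVP//B3LYP-D3(BJ)/def2-SVP in the gas phase. On the barrier, the blind forecast of 9.0 kcal/mol for the barrier in electronic energy above the separated molecules at ωB97M-V/def2-TZVP//B3LYP-D3(BJ)/def2-SVP in the gas phase came out 14.5 kcal/mol too high. Where does the path end? At the product, with a reaction energy of -68.0 kcal/mol in electronic energy between the separate, relaxed molecules of the two sides at ωB97M-V/def2-TZVP//B3LYP-D3(BJ)/def2-SVP in the gas phase. The blind forecast of -42.0 kcal/mol for the reaction energy in electronic energy between the separate, relaxed molecules of the two sides at ωB97M-V/def2-TZVP//B3LYP-D3(BJ)/def2-SVP in the gas phase came out 26.0 kcal/mol too high.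

From which starting point is the count made? The two partners form a complex, and from it the same saddle point stands as a 3.7 kcal/mol barrier in electronic energy above the complex of the two partners at ωB97M-V/def2-TZVP//B3LYP-D3(BJ)/def2-SVP in the gas phase. At the level of the geometries, counted from the complex of the two partners the barrier in electronic energy at B3LYP-D3(BJ)/def2-SVP in the gas phase is 11.8 kcal/mol higher than counted from the separated molecules. The depth of the complex is no sharp number here: in a double-zeta basis close partners borrow each other's basis functions, and that lowers both the complex and the transition state by a few kcal/mol against the separated molecules.

What do other levels make of the same geometries? Side by side, keeping the structures of the saddle point and of the minima on both sides as B3LYP-D3(BJ)/def2-SVP gave them, the barrier in electronic energy above the separated molecules in the gas phase is -9.3 kcal/mol at B3LYP-D3(BJ)/def2-SVP, -1.2 kcal/mol at B3LYP/6-31G(d), -7.6 kcal/mol at M06-2X/6-31G(d), -4.1 kcal/mol at ωB97X-D/6-311+G(d,p) and -5.5 kcal/mol at ωB97M-V/def2-TZVP. What does a surrounding medium do? For toluene, going from the gas phase to the SMD (solvation model based on density) continuum model of toluene at B3LYP-D3(BJ)/def2-SVP, in electronic energy, raises the barrier, counted from the separated molecules, by 2.1 kcal/mol. For acetonitrile, going from the gas phase to the SMD (solvation model based on density) continuum model of acetonitrile at B3LYP-D3(BJ)/def2-SVP, in electronic energy, raises the barrier, counted from the separated molecules, by 3.9 kcal/mol.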